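Six atoms make up the ring in which the bonds change, and their labels stand in the reaction as drawn: `C[C:6]1=[CH:5][CH:4]=[CH:3]C1.CC(=O)OC[CH:8]=[O:7]>>CC(=O)OC[C@@H:8]1[C@@H:3]2C[C@@:6](C)([CH:5]=[CH:4]2)[O:7]1`. As drawn, from left to right, this step is a hetero-Diels-Alder reaction of a diene with a heterodienophile. Four of the six atoms, C3 to C6, belong to the five-membered ring of the diene, and C6 carries the methyl group. The other two, C8 and O7, are the aldehyde carbon and its oxygen, and C8 carries the acetoxymethyl group. Reading the two sides of the arrow, two bonds form: C3-C8 and C6-O7. C8-O7 drops to a single bond. C3-C4 and C5-C6 each drop to a single bond, and C4-C5 rises to a double bond. The ring methylene carbon stays in place as a one-atom bridge between C3 and C6. The saddle point in this calculation is the exo one, with acetoxymethyl as the reference group.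

As someone planning a reaction, I want one number for that saddle point. How high is it, and what happens to that number when the kind of energy changes? Where does the step end up?

The setting, unless another is named: electronic energy, ωB97M-V/def2-TZVP//B3LYP-D3(BJ)/def2-SVP, the gas phase, with a barrier measured from the separated molecules. For this step the calculation arrives at a barrier of 16.5 kcal/mol above the separated molecules, in electronic energy at ωB97M-V/def2-TZVP//B3LYP-D3(BJ)/def2-SVP in the gas phase. Zero-point energy comes next, with a barrier of 18.6 kcal/mol above the separated molecules, in electronic energy with zero-point energy at ωB97M-V/def2-TZVP//B3LYP-D3(BJ)/def2-SVP in the gas phase. Enthalpy brings a barrier of 17.9 kcal/mol above the separated molecules, in enthalpy at ωB97M-V/def2-TZVP//B3LYP-D3(BJ)/def2-SVP in the gas phase.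

The harmonic treatment gives a barrier of 31.4 kcal/mol above the separated molecules, in free energy (harmonic, 1 atm) at ωB97M-V/def2-TZVP//B3LYP-D3(BJ)/def2-SVP in the gas phase. Handling the low modes by Grimme's method gives a barrier of 32.4 kcal/mol above the separated molecules, in free energy (low modes after Grimme, 1 atm) at ωB97M-V/def2-TZVP//B3LYP-D3(BJ)/def2-SVP in the gas phase.

The standard state of a free energy for dissolved molecules is the fixed reference concentration at which every species is taken to be present. On the molar standard state, the harmonic treatment comes to a barrier of 29.5 kcal/mol above the separated molecules, in free energy (harmonic, 1 M) at ωB97M-V/def2-TZVP//B3LYP-D3(BJ)/def2-SVP in the gas phase. The Grimme treatment on that same standard state comes to a barrier of 30.5 kcal/mol above the separated molecules, in free energy (low modes after Grimme, 1 M) at ωB97M-V/def2-TZVP//B3LYP-D3(BJ)/def2-SVP in the gas phase.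

Now the end of the path. The step shows a reaction energy of -5.7 kcal/mol between the minima at the two ends of the path, in electronic energy at B3LYP-D3(BJ)/def2-SVP in the gas phase. It also shows a reaction energy of -10.7 kcal/mol between the minima at the two ends of the path, in electronic energy at ωB97M-V/def2-TZVP//B3LYP-D3(BJ)/def2-SVP in the gas phase.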